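`Br[C:7]([CH:6]=[CH2:5])=[CH2:4].CC(C)[CH:1]=[O:2]>>CC(C)[C@H:1]1[CH2:4][C:7](Br)=[CH:6][CH2:5][O:2]1`

`Br[C:7]([CH:6]=[CH2:5])=[CH2:4].C1CC1[CH:1]=[O:2]>>Br[C:7]1=[CH:6][CH2:5][O:2][C@@H:1](C2CC2)[CH2:4]1`

The two reactions drawn here belong to one class: read from left to right, each is a hetero-Diels-Alder reaction of a diene with a heterodienophile.

The isopropyl member and the cyclopropyl member share one diene, a chain of four carbons in which C4 and C5 are the methylene ends, C7 and C6 are the inner carbons, and C7 carries the bromine. The partner in each is an aldehyde, with C1 as its carbonyl carbon and O2 as its carbonyl oxygen. In both members two bonds form, C4-C1 and C5-O2, and no bond breaks outright. C4-C7 drops to a single bond, as do C6-C5 and C1-O2, and C7-C6 rises to a double bond. The one group changed is the substituent on C1. The isopropyl member has there a carbon bearing two methyl groups; the cyclopropyl member has a three-membered carbon ring, joined to C1 through one of its carbons. This group sits directly on a reacting atom: C1 is one end of the new bond C4-C1. Each product is a six-membered ring of five carbons and one oxygen, running O2, C1, C4, C7, C6, C5. Its bromine stands on C7, its carbon-carbon double bond lies between C7 and C6, and C1 carries the isopropyl or cyclopropyl group.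

The numbers compared are electronic energies in the gas phase; both levels are asked on one set of geometries, optimised at B3LYP-D3(BJ)/def2-SVP; the zero of both barriers is the separated molecules; a gap is called only where it is larger than 1.0 kcal/mol.

The barriers at B3LYP-D3(BJ)/def2-SVP are 21.4 kcal/mol for the isopropyl member and 23.9 kcal/mol for the cyclopropyl member; the isopropyl member's is the lower by 2.5 kcal/mol.

The isopropyl member comes to a barrier of 26.6 kcal/mol at ωB97M-V/def2-TZVP, the cyclopropyl member to one of 28.7 kcal/mol; between the two lies a gap of 2.1 kcal/mol, the isopropyl member being the lower.

From B3LYP-D3(BJ)/def2-SVP to ωB97M-V/def2-TZVP the isopropyl member's barrier moves by +5.2 kcal/mol and the cyclopropyl member's by +4.8 kcal/mol; the gap, the cyclopropyl member's barrier less the isopropyl member's, goes from +2.5 kcal/mol to +2.1 kcal/mol: a move of 0.4 kcal/mol.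

Across 509 counted pairs of 516 reactions in this class, by size, the median move is 5.1 kcal/mol for a barrier and 0.5 kcal/mol for a gap, and eight gaps of ten move by 0.9 kcal/mol or less; among the 357 pairs with a called gap at B3LYP-D3(BJ)/def2-SVP the order is the same at ωB97M-V/def2-TZVP for 331, the other way round for 1 and too close to call for 25; this pair is one of those counted.

Turning to a further pair of the class, the gap at ωB97M-V/def2-TZVP is estimated as the gap at B3LYP-D3(BJ)/def2-SVP, plus or minus 0.9 kcal/mol in eight cases of ten; a single barrier is another matter: its median move, 5.1 kcal/mol, is at least twice the gap's, 0.5 kcal/mol; the 0.9 kcal/mol comes from the spread of the gaps' moves and holds nothing of the error of either level.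

With 0.4 kcal/mol, the move of this pair's gap lies within the 0.9 kcal/mol that eight of ten keep; the isopropyl member has the lower barrier at B3LYP-D3(BJ)/def2-SVP and at ωB97M-V/def2-TZVP alike: the order holds.

How often such an estimate holds was counted on some computed cases of the class; for further cases it may hold less often.

The members are compared by their exo transition states, and the endo ones are left out.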